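Both channels begin with the same reactant, `C=[C:7]([C:1](C)=O)/[C:3](C)=[C:9](/C)N`, and both change the same four bonds. They are one and the same reaction, and any gap between their numbers comes only from the shapes of the structures computed, not from the hand or stereo mark drawn for the product. In the reactant the acetyl carbon C1 is bonded to C7, which also carries a terminal methylene group. C7 is joined by a single bond to C3, and C3 is joined by a double bond to C9, the carbon that bears the amino group and a methyl group. In the product the acetyl group stands on C9. C1-C9 forms and C1-C7 breaks. C7-C3 rises to a double bond, which gives an allene unit with the terminal methylene group, and C3-C9 drops to a single bond. The reacting atoms C1, C7, C3 and C9 form a ring of four atoms at each saddle point. Written out, channel 1 is `C=[C:7]([C:1](C)=O)/[C:3](C)=[C:9](/C)N>>C=[C:7]=[C:3](C)[C:9](C)(N)[C:1](C)=O`.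

The drawings of the two channels differ only in a stereo mark on the product. In the product C9 holds four different groups: a methyl group, the amino group, the acetyl group and the allenyl carbon C3. Channel 1 gives `C=[C:7]=[C:3](C)[C:9](C)(N)[C:1](C)=O`, drawn with no configuration at C9, and channel 2 gives `C=[C:7]=[C:3](C)[C@:9](C)(N)[C:1](C)=O`, drawn with a defined configuration at that carbon. The hand drawn is arbitrary: the reactant is achiral, and the reaction gives both enantiomers. Three questions are open. How long are the two bonds to C1 at each saddle point? Which of the two has come further there? How high does each saddle point stand?

The geometry comes first. For channel 1 the calculation gives this comparison of the two bonds to the acetyl carbon: C1-C9 at the transition state of channel 1, 2.12 Å, is longer than C1-C7, 2.08 Å. For channel 2 the calculation finds that C1-C9 at the transition state of channel 2, 2.08 Å, and C1-C7, 2.06 Å, are about the same. Set side by side for the forming bond, C1-C9 at the transition state of channel 2, 2.08 Å, is shorter than that bond at the transition state of channel 1, 2.12 Å.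

A distance alone does not tell what share of its change a bond has made, and for that the bond orders are needed; the bond orders are of Wiberg's kind, in the IAO basis, at B3LYP-D3(BJ)/def2-SVP on the data set's geometries. By this measure C1-C7 is further along than C1-C9 at the transition state of channel 1, and C1-C7 is further along than C1-C9 at the transition state of channel 2. On the position of the saddle points between the two sides, the calculation finds that the transition state is central in both channels. In what remains, the two channels are about the same in the C1-C7 distance, the share of its change in bond order that C1-C9 has made and the share of its change in bond order that C1-C7 has made, all at the transition state.

The energies need a convention: energies are given in electronic energy at B3LYP-D3/TZVP in the gas phase, unless something else is named, and a barrier is counted from the reactant as the data set optimised it on its own. The energies are the RGD1 data set's own, at B3LYP-D3/TZVP; the set assigned each saddle point to its reaction with a trained classifier and reports no path followed from any of them at a DFT level; bond orders and charges are ours, at B3LYP-D3(BJ)/def2-SVP on the data set's geometries. For the two product structures the calculation finds that the reaction energy in electronic energy at B3LYP-D3/TZVP in the gas phase (between the molecules of the two sides, each as the data set optimised it on its own) on channel 1, 16.6 kcal/mol, and that on channel 2, 16.0 kcal/mol, are about the same. For the heights of the two saddle points the calculation gives the following: from channel 1 to channel 2 the barrier in electronic energy at B3LYP-D3/TZVP in the gas phase (above the reactant as the data set optimised it on its own) goes down by 1.5 kcal/mol, from 72.5 kcal/mol to 71.0 kcal/mol. On these computed barriers, channel 2 lies below channel 1, of the channels that the data set holds from this reactant, but this is a gap between computed shapes for the same reaction, not a choice between products.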